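Start with what you can read off the drawing, `N[CH:4](O)[CH:6](N)[NH:3][CH3:9]>>N[CH-:6][NH+:3]=[CH2:9].N[CH2:4]O`: C4 carries an amino group, a hydroxyl group and one hydrogen, and its neighbour C6 carries an amino group, one hydrogen and N3. In this step a carbon-hydrogen bond forms, a carbon-carbon bond breaks, a carbon-hydrogen bond breaks and a carbon-nitrogen single bond becomes a double bond; the steps of its class, steps that start from one molecule, taken from two public data sets and computed anew, all share this pattern of bonds between the same elements. The sorting looks at the changing bonds and at which of them share an atom, at nothing beyond in the molecule; the members hold up to 10 non-hydrogen atoms.

What is the reactant, then? It is a single open-chain molecule, `[CH3:9][NH:3][CH:6](N)[CH:4](N)O`, with a backbone of C4 and C6. N3 is bonded to C6, to one hydrogen and to the methyl carbon C9. Which hydrogen takes part? It is H9, one of the three on that methyl group.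

Now count the bonds. How many break? Two: C4-C6, the bond between the two carbons that carry amino groups, and C9-H9. How many form? One: C4-H9. Follow the path along the chain and you will see that C9 and C4 are three bonds apart in the reactant, with N3 and C6 between them.

What do you get from this? Two fragments. The one holding C4 is aminomethanol, `N[CH2:4]O`, and what is new in it is C4-H9. The other, `[CH2:9]=[NH+:3][CH-:6]N`, is drawn with two formal charges: C6 bears the negative one, and N3 bears the positive one along with a double bond to C9, now a methylene carbon.

B3LYP-D3(BJ)/def2-SVP for energies, geometries and harmonic frequencies alike, an ideal gas at 298.15 K and 1 atm; in this class one molecule passes through the saddle point, and barriers count from the minimum at the reactant end of the path. A free energy of activation holds more than the electronic barrier: the changes in zero-point energy and thermal enthalpy, and the entropy change times minus the temperature. For this step the calculation gives 69.0 kcal/mol in electronic energy and 65.0 kcal/mol in free energy: its correction is -4.0 kcal/mol. -6.3 kcal/mol is the median correction over 69 of the class's steps, and -7.3 kcal/mol to -4.1 kcal/mol holds four in five of them; the step told here lies over that range. An estimate for a further step of the class: its electronic barrier with 6.3 kcal/mol taken off, give or take 2.2 kcal/mol; at least four counted steps in five bear that out. Here: 62.7 kcal/mol with the median correction, 65.0 kcal/mol by the calculation: 2.3 kcal/mol apart, outside the margin. This step's electronic barrier is better taken from ωB97M-V/def2-TZVP, which on the same geometries gives 77.0 kcal/mol.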